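`O=[C:2]=[CH:9]F.COC(=O)OC[CH:5]=[O:4]`

Bonds to make: C9-C5 forms and C2-O4 forms. Bonds that lose order: C9-C2 drops to a single bond and C5-O4 drops to a single bond. Nothing breaks outright here; each of those two old links stays on as a single bond. The whole change is written as one reaction step, with two molecules going in and one coming out.

Who is who. Partner one is fluoroketene, `O=[C:2]=[CH:9]F`. C2 is the middle carbon of the cumulated chain, double-bonded to its own oxygen on one side and to C9 on the other. C9 is the end carbon and carries the fluorine and one hydrogen, so the fluorine sits directly on a reacting atom. Partner two is an aldehyde, `COC(=O)OC[CH:5]=[O:4]`. C5 is the formyl carbon, with one hydrogen, and O4 is the formyl oxygen. The other neighbour of C5 is a methylene carbon, and that methylene carries a methyl carbonate group through oxygen. So the carbonate stands one carbon away from C5 and touches no reacting atom.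

The product, `COC(=O)OC[C@H:5]1[O:4][C:2](=O)[C@H:9]1F`, has a four-membered ring and is a lactone. Going round the ring: C5, C9, C2, O4, and back to C5. Where everything ends up: C2 is the lactone carbonyl carbon and keeps its oxygen as the carbonyl oxygen outside the ring. O4 is now the ring oxygen, between C2 and C5. C9 keeps the fluorine and its hydrogen and stands beside the carbonyl carbon. C5 keeps its hydrogen and carries the methylene outside the ring, with the methyl carbonate group unchanged at its end. C5 and C9 are both drawn as stereocentres in the product.

30 reactions that we have computed ourselves make up a card of this reaction's class: each, as drawn, a [2+2] cycloaddition of a ketene with a carbonyl compound to a beta-lactone, each with a path that joins its two ends; all of them pair a monosubstituted ketene with an aliphatic aldehyde, vary in the group on the ketene's end carbon and in the group on the methylene carbon beside the formyl group, and have a halogen and a group bound through O, N, S or Se as their varied groups. At ωB97M-V/def2-TZVP//B3LYP-D3(BJ)/def2-SVP in the gas phase, all energies are electronic; a barrier counts from the separated molecules. The card's barriers have a median of 16.5 kcal/mol; eight of ten lie between 10.9 kcal/mol and 19.7 kcal/mol. How far such an estimate carries, the members show: left out in turn and given the median of the others, they are missed by 3.2 kcal/mol on the mean; for 40% of them the estimate lies within two kcal/mol. Left out in its turn, this reaction is given 16.7 kcal/mol. Computed for this reaction itself, the barrier is 13.7 kcal/mol. That lies inside the span of the card's middle eight tenths. The estimate missed by 3.0 kcal/mol, too high; that is about as large as the card's mean error of 3.2 kcal/mol. At the saddle point, for C9-C5 the card's middle eight tenths run from 2.22 Å to 2.50 Å, the card's estimate is 2.35 Å, the calculated length 2.27 Å; for C2-O4 the card's middle eight tenths run from 1.63 Å to 1.90 Å, the card's estimate is 1.78 Å, the calculated length 1.95 Å. By how far its bonds have changed, this is an early transition state.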